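What sits around the reacting atoms? The five-membered ring of `C[C:10]1=[C:7](C=O)[C:1](=[O:9])[C:4](=[O:6])[N:2]1C` holds two neighbouring carbonyl carbons, C1 with O9 and C4 with O6. C4 is also bonded to N2, which bears a methyl group. C1 is also bonded to C7, which bears the formyl group. C7 is double-bonded to C10, which bears the other methyl group and closes the ring at N2.

Which bonds change? The step as drawn is `C[C:10]1=[C:7](C=O)[C:1](=[O:9])[C:4](=[O:6])[N:2]1C>>C/[C:10]([C:7](C=O)=[C:1]=[O:9])=[N:2]\C.[C-:4]#[O+:6]`.

As drawn, from left to right, this step is a loss of carbon monoxide from a pyrrole-2,3-dione to an imidoylketene.

Two bonds break, N2-C4 and C4-C1, and C4 leaves with O6 as carbon monoxide. In the open chain, N2-C10 rises to a double bond, C7-C10 drops to a single bond and C1-C7 rises to a double bond.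

What would one expect from these structures? The forecaster reasoned that carbon monoxide would gain a very strong triple bond. It reasoned that the ring would shed the repulsion of its two adjacent carbonyl groups. The forecaster expected the ketene to be a high-energy group. It concluded that the products would lie above the reactant. For the climb, the forecaster reasoned that both bonds would have to stretch before the pi system of the product took over. It judged N2-C4 to be the harder of the two to break.

How high is the saddle point? The level is ωB97M-V/def2-TZVP//B3LYP-D3(BJ)/def2-SVP in the gas phase and the energies are given in electronic energy, unless something else is named; a barrier is counted from the reactant at its lowest located minimum. The calculation finds a barrier in electronic energy above the reactant at its lowest located minimum at ωB97M-V/def2-TZVP//B3LYP-D3(BJ)/def2-SVP in the gas phase that comes to 43.6 kcal/mol.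

The blind forecast of 45.0 kcal/mol for the barrier in electronic energy above the reactant at its lowest located minimum at ωB97M-V/def2-TZVP//B3LYP-D3(BJ)/def2-SVP in the gas phase came out 1.4 kcal/mol too high, which counts as a hit.

Does the starting point of the count matter? Taken from the end of the path itself, the count yields a barrier in electronic energy above the minimum at the reactant end of the path at ωB97M-V/def2-TZVP//B3LYP-D3(BJ)/def2-SVP in the gas phase that comes to 43.6 kcal/mol.

What do other levels make of the same geometries? With the saddle point and the minima on both sides kept as optimised at B3LYP-D3(BJ)/def2-SVP, the barrier in electronic energy above the reactant at its lowest located minimum in the gas phase comes to 47.7 kcal/mol at B3LYP-D3(BJ)/def2-SVP, 44.8 kcal/mol at B3LYP-D3(BJ)/6-31G(d), 41.9 kcal/mol at B3LYP-D3(BJ)/def2-TZVP, 43.1 kcal/mol at M06-2X/6-311+G(d,p) and 43.6 kcal/mol at ωB97M-V/def2-TZVP.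

Staying with one functional, going from B3LYP-D3(BJ)/def2-SVP to B3LYP-D3(BJ)/6-31G(d)//B3LYP-D3(BJ)/def2-SVP, in electronic energy in the gas phase, lowers the barrier, counted from the reactant at its lowest located minimum, by 2.9 kcal/mol, and going from B3LYP-D3(BJ)/def2-SVP to B3LYP-D3(BJ)/def2-TZVP//B3LYP-D3(BJ)/def2-SVP, in electronic energy in the gas phase, lowers the barrier, counted from the reactant at its lowest located minimum, by 5.8 kcal/mol. With another functional and basis set, going from B3LYP-D3(BJ)/def2-SVP to M06-2X/6-311+G(d,p)//B3LYP-D3(BJ)/def2-SVP, in electronic energy in the gas phase, lowers the barrier, counted from the reactant at its lowest located minimum, by 4.6 kcal/mol.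

What does a surrounding continuum do? For the first solvent, going from the gas phase to a conductor-like polarizable continuum model of toluene at B3LYP-D3(BJ)/def2-SVP, in electronic energy, raises the barrier, counted from the reactant at its lowest located minimum, by 3.5 kcal/mol, and going from the gas phase to the SMD (solvation model based on density) continuum model of toluene at B3LYP-D3(BJ)/def2-SVP, in electronic energy, raises the barrier, counted from the reactant at its lowest located minimum, by 5.3 kcal/mol. For the second solvent, going from the gas phase to a conductor-like polarizable continuum model of acetonitrile at B3LYP-D3(BJ)/def2-SVP, in electronic energy, raises the barrier, counted from the reactant at its lowest located minimum, by 6.6 kcal/mol, and going from the gas phase to the SMD (solvation model based on density) continuum model of acetonitrile at B3LYP-D3(BJ)/def2-SVP, in electronic energy, raises the barrier, counted from the reactant at its lowest located minimum, by 8.6 kcal/mol.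

Where does the step lead? The path shows a reaction energy in electronic energy between the minima at the two ends of the path at ωB97M-V/def2-TZVP//B3LYP-D3(BJ)/def2-SVP in the gas phase that comes to 30.8 kcal/mol. The calculation adds a reaction energy in electronic energy between the minima at the two ends of the path at B3LYP-D3(BJ)/def2-SVP in the gas phase that comes to 40.3 kcal/mol. The step carries a reaction energy in electronic energy between the separate, relaxed molecules of the two sides at ωB97M-V/def2-TZVP//B3LYP-D3(BJ)/def2-SVP in the gas phase that comes to 32.8 kcal/mol.

The blind forecast of 8.0 kcal/mol for the reaction energy in electronic energy between the separate, relaxed molecules of the two sides at ωB97M-V/def2-TZVP//B3LYP-D3(BJ)/def2-SVP in the gas phase came out 24.8 kcal/mol too low.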